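`ClC=[C:4]=[O:6].CC(C)[C:8](C)=[C:9]=O`

Four bonds change in this step. C8-C4 forms and C9-O6 forms. C8-C9 drops to a single bond, and C4-O6 drops to a single bond. The step drawn here, read from left to right, is a [2+2] cycloaddition of two ketenes to a 4-alkylidene beta-lactone (the diketene type).

The two ketenes are `[O:6]=[C:4]=CCl` and `C[C:8](=[C:9]=O)C(C)C`. In the chlorinated ketene, C4 is the central carbon: it has a double bond to O6 on one side and a double bond to the chlorine-bearing carbon on the other. In the other ketene, C9 is the central carbon, doubly bonded to its oxygen and to C8, and C8 carries a methyl group and an isopropyl group. The product `CC(C)[C@@:8]1(C)[C:9](=O)[O:6]/[C:4]1=C\Cl` holds a ring of four atoms: C8, C4, O6 and C9. C4 keeps its double bond to the chlorine-bearing carbon, now outside the ring, and C9 keeps its double bond to its own oxygen. C8 is now a ring carbon with four different neighbours: methyl, isopropyl, C4 and C9.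

The saddle point and the minima on both sides were optimised at B3LYP-D3(BJ)/def2-SVP in the gas phase, and every other level here is a single point on those geometries. Four questions stay open. How high is the barrier at the level of the optimisation? What does each single point give for this saddle point? What reaction energy belongs to each level? How large is each shift against the level of the optimisation?

Unless something else is named, an energy here is an electronic energy at B3LYP-D3(BJ)/def2-SVP in the gas phase, and a barrier is counted from the separated molecules. For this saddle point the calculation gives a 9.4 kcal/mol barrier in electronic energy above the separated molecules at B3LYP-D3(BJ)/def2-SVP in the gas phase. Two of the single points share a functional and differ in basis set. The first of them yields a 14.6 kcal/mol barrier in electronic energy above the separated molecules at B3LYP/6-31G(d)//B3LYP-D3(BJ)/def2-SVP in the gas phase. The other yields a 16.9 kcal/mol barrier in electronic energy above the separated molecules at B3LYP/def2-SVP//B3LYP-D3(BJ)/def2-SVP in the gas phase. A second functional, again with two basis sets, comes next. One of its single points gives a 9.1 kcal/mol barrier in electronic energy above the separated molecules at M06-2X/6-311+G(d,p)//B3LYP-D3(BJ)/def2-SVP in the gas phase. The other gives a 10.8 kcal/mol barrier in electronic energy above the separated molecules at M06-2X/def2-TZVP//B3LYP-D3(BJ)/def2-SVP in the gas phase. The last single point uses a third functional, and for this saddle point it gives a 10.0 kcal/mol barrier in electronic energy above the separated molecules at ωB97M-V/def2-TZVP//B3LYP-D3(BJ)/def2-SVP in the gas phase.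

The product stands at the other end of the step. The calculation on the optimised minima arrives at a reaction energy of -37.9 kcal/mol in electronic energy between the separate, relaxed molecules of the two sides at B3LYP-D3(BJ)/def2-SVP in the gas phase. The single points of the first functional yield a reaction energy of -33.1 kcal/mol in electronic energy between the separate, relaxed molecules of the two sides at B3LYP/6-31G(d)//B3LYP-D3(BJ)/def2-SVP in the gas phase and a reaction energy of -31.6 kcal/mol in electronic energy between the separate, relaxed molecules of the two sides at B3LYP/def2-SVP//B3LYP-D3(BJ)/def2-SVP in the gas phase. Those of the second functional yield a reaction energy of -38.0 kcal/mol in electronic energy between the separate, relaxed molecules of the two sides at M06-2X/6-311+G(d,p)//B3LYP-D3(BJ)/def2-SVP in the gas phase and a reaction energy of -37.1 kcal/mol in electronic energy between the separate, relaxed molecules of the two sides at M06-2X/def2-TZVP//B3LYP-D3(BJ)/def2-SVP in the gas phase. The third functional yields a reaction energy of -39.1 kcal/mol in electronic energy between the separate, relaxed molecules of the two sides at ωB97M-V/def2-TZVP//B3LYP-D3(BJ)/def2-SVP in the gas phase.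

What remains is the size of each shift against the level of the optimisation, in the same order of levels. In electronic energy in the gas phase, the change from B3LYP-D3(BJ)/def2-SVP to B3LYP/6-31G(d)//B3LYP-D3(BJ)/def2-SVP raises the barrier, counted from the separated molecules, by 5.2 kcal/mol. The dispersion term comes up as an entry of its own. At B3LYP-D3(BJ)/def2-SVP, in electronic energy, the D3(BJ) dispersion term lowers the barrier, counted from the separated molecules, by 7.5 kcal/mol. Turning to the second functional, in electronic energy in the gas phase, the change from B3LYP-D3(BJ)/def2-SVP to M06-2X/6-311+G(d,p)//B3LYP-D3(BJ)/def2-SVP moves the barrier, counted from the separated molecules, by 0.3 kcal/mol, which counts as about the same. With its other basis set, in electronic energy in the gas phase, the change from B3LYP-D3(BJ)/def2-SVP to M06-2X/def2-TZVP//B3LYP-D3(BJ)/def2-SVP raises the barrier, counted from the separated molecules, by 1.4 kcal/mol. For the third functional, in electronic energy in the gas phase, the change from B3LYP-D3(BJ)/def2-SVP to ωB97M-V/def2-TZVP//B3LYP-D3(BJ)/def2-SVP moves the barrier, counted from the separated molecules, by 0.6 kcal/mol, which counts as about the same.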